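A student asks: what actually happens, bond by bond, in `O=C1CC[N+:8](=[CH2:5])[N-:9]1.COB(OC)[CH:3]=[CH2:1]>>COB(OC)[C@H:3]1[N:9]2C(=O)CC[N:8]2[CH2:5][CH2:1]1`?

Let us start with the bonds. Two have to be made: C5-C1 and N9-C3. Nothing drawn on the left is cut outright. Each of C5-N8 and C1-C3 is drawn double on the left, and each drops to a single bond on the right. As drawn, from left to right, this step is a 1,3-dipolar cycloaddition of an azomethine imine to an alkene.

Now read the two partners slowly. One partner, `[CH2:5]=[N+:8]1CCC(=O)[N-:9]1`, is a five-membered ring with a carbonyl group in it, and two nitrogens stand side by side in that ring. N8 carries the formal positive charge and the exocyclic methylene C5. N9 carries the formal negative charge and is bonded to the carbonyl carbon. The other partner, `[CH2:1]=[CH:3]B(OC)OC`, is an alkene with a dimethoxyboryl group: C3 bears the boron, and C1 is the methylene end.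

Follow the atoms across the arrow. C5 ends up bonded to C1, and C1 stays bonded to C3. C3 picks up N9, and N9 stays bonded to N8, which stays bonded to C5. The drawn product holds two five-membered rings that share the bond between the nitrogens.

That is all the structures tell us. What they leave open is where the energy peak lies and how the two new bonds share out their formation, and for that we walk along the computed path. For the walk we need our terms. What follows is electronic energy at B3LYP-D3(BJ)/def2-SVP in the gas phase, with each barrier counted from the complex of the two partners, wherever nothing else is named. The bond orders are of Wiberg's kind, in the IAO basis.

Keep your eye on the two pairs C5-C1 and N9-C3. 2% of the way along the stretch of the path in which the bonds change, the electronic energy at B3LYP-D3(BJ)/def2-SVP in the gas phase lies 2.6 kcal/mol above the complex of the two partners; C5-C1 measures 2.62 Å (bond order 0.09), N9-C3 measures 2.70 Å (0.06).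

Where does the transition state lie? 34% of the stretch of the path in which the bonds change lies before the transition state. Here the path meets a barrier that comes to 8.6 kcal/mol in electronic energy above the complex of the two partners at B3LYP-D3(BJ)/def2-SVP in the gas phase. Beside it stands a barrier that comes to 12.3 kcal/mol in electronic energy above the complex of the two partners at ωB97M-V/def2-TZVP//B3LYP-D3(BJ)/def2-SVP in the gas phase.

And how far have the bond changes come at that point? Judged by how far the bond changes have come at the transition state, 34% on average (under 40% early, over 60% late), the transition state is early; the per cent of the stretch says where it lies on the way, which is another measure. The path has a single stage.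

Do C5-C1 and N9-C3 change together or one after the other? Along the path N9-C3 lags behind C5-C1. In figures, C5-C1 reaches half of its change at 36% of the stretch of the path in which the bonds change, while N9-C3 reaches half of its change at 63% of that stretch.

Now look again at C5-C1 and N9-C3. 97% of the way along the stretch of the path in which the bonds change, the electronic energy at B3LYP-D3(BJ)/def2-SVP in the gas phase lies 18.2 kcal/mol below the complex of the two partners; C5-C1 measures 1.55 Å (bond order 0.98), N9-C3 measures 1.59 Å (0.87). From the point at 97% of that stretch the energy has 12.8 kcal/mol yet to fall to the minimum at the product end of the path. The step as a whole has a reaction energy that comes to -31.0 kcal/mol in electronic energy between the minima at the two ends of the path at B3LYP-D3(BJ)/def2-SVP in the gas phase.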